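`C[CH:1]=[N+:6]=[N-:7].C1COC([C:2]#[N:4])O1>>C[C@@H:1]1[N:6]=[N:7][N:4]=[C:2]1C1OCCO1`

`C[CH:1]=[N+:6]=[N-:7].COC[C:2]#[N:4]>>COC[C:2]1=[N:4][N:7]=[N:6][C@H:1]1C`

Read from left to right, both reactions drawn here are of one class: each is a 1,3-dipolar cycloaddition of a diazo compound to a cyano group.

What stays the same in the 1,3-dioxolan-2-yl member and the methoxymethyl member is the diazo partner and the cyano group it meets. The diazo partner is diazoethane: C1 carries a methyl group and one hydrogen and is double-bonded to N6, and N6, with a formal plus charge, is double-bonded to N7, with a formal minus charge. The cyano group is C2 triple-bonded to N4. In both members two bonds form, C1-C2 and N7-N4, and the chain of C1, N6 and N7 closes onto C2 and N4. No bond breaks outright. C1-N6 drops to a single bond and C2-N4 drops to a double bond. The one group that is changed stands on C2, an atom that gains a bond. In the 1,3-dioxolan-2-yl member it is a five-membered ring of three carbons and two oxygens, attached through the carbon between the two oxygens. In the methoxymethyl member it is an open chain, a methylene carbon carrying a methoxy oxygen. Each product is a five-membered ring of C1, C2, N4, N7 and N6, with the methyl group on C1, the changed group on C2, and N6 double-bonded to N7.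

Every barrier below is an electronic energy at B3LYP-D3(BJ)/def2-SVP; no structure is optimised anew in the solvent model: the geometries are the gas-phase ones; both members' barriers are counted from the separated molecules; two barriers that lie 1.0 kcal/mol or less apart count as too close to call.

In the gas phase, the 1,3-dioxolan-2-yl member has a barrier of 10.7 kcal/mol and the methoxymethyl member one of 11.6 kcal/mol: 0.9 kcal/mol apart, and so too close to call.

The 1,3-dioxolan-2-yl member's barrier stands at 9.6 kcal/mol and the methoxymethyl member's at 11.2 kcal/mol in a conductor-like polarizable continuum model of acetonitrile: the 1,3-dioxolan-2-yl member has the lower barrier, by 1.6 kcal/mol.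

Going from the gas phase to the conductor-like model of acetonitrile, the barrier of the 1,3-dioxolan-2-yl member moves by -1.1 kcal/mol, that of the methoxymethyl member by -0.4 kcal/mol; taken as the methoxymethyl member's barrier less the 1,3-dioxolan-2-yl member's, the gap is +0.9 kcal/mol in the gas phase and +1.6 kcal/mol in the conductor-like model of acetonitrile, a move of 0.7 kcal/mol.

Over 32 counted pairs, made of 31 reactions of this class, by size, the median move is 0.9 kcal/mol for a barrier and 1.0 kcal/mol for a gap, and eight gaps of ten move by 2.3 kcal/mol or less; where the gap is called in the gas phase, in 23 pairs, the order holds in the conductor-like model of acetonitrile in 20, turns in none and is too close to call in 3; this pair is among those counted.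

If a further pair of this class is in question, carry the gap over from the gas phase to the conductor-like model of acetonitrile unchanged and allow 2.3 kcal/mol, which covers eight cases of ten; a barrier's own median move, 0.9 kcal/mol, does not exceed a gap's 1.0 kcal/mol; these numbers are on the change of medium alone, not on how true the continuum model is.

With 0.7 kcal/mol, the move of this pair's gap lies within the allowance of 2.3 kcal/mol; and an order that cannot be called in the gas phase is called in the conductor-like model of acetonitrile: the lower barrier is the 1,3-dioxolan-2-yl member's.

How often such an estimate holds was counted on some computed cases of the class; for further cases it may hold less often.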